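In `c1ccc([C:6]#[N+:9][CH2-:7])cc1` a phenyl group sits on C6, which is triply bonded to N9, and N9 carries the methylene end C7. In `CC(=O)[C:3]#[CH:2]` an acetyl group sits on C3, and the other alkyne carbon, C2, bears one hydrogen. The product side is `CC(=O)[C:3]1=[CH:2][CH2:7][N:9]=[C:6]1c1ccccc1`. As drawn, from left to right, this step is a 1,3-dipolar cycloaddition of a nitrile ylide to an alkyne. The ylide has a formal positive charge on N9 and a formal negative charge on C7, whereas the alkyne and the product carry no formal charges. The product is a five-membered ring of four carbons and one nitrogen, and two new bonds close it. C6-C3 forms between the phenyl-bearing carbon of the ylide and the acetyl-bearing carbon of the alkyne. C7-C2 forms between the methylene end of the ylide and the hydrogen-bearing carbon of the alkyne. As drawn, no bond is gone on the product side. C3-C2, a triple bond in the alkyne, is drawn as a double bond in the ring. The carbon-nitrogen triple bond of the ylide likewise appears as a double bond in the ring, and the acetyl group now stands on a ring carbon of that other double bond's neighbour, C3. The energies are electronic, in the gas phase; a reaction energy is the difference between the separate, relaxed molecules of the two sides; the geometries come from B3LYP-D3(BJ)/def2-SVP and stay the same at both levels. For this step the calculation gives a reaction energy of -93.6 kcal/mol at B3LYP-D3(BJ)/def2-SVP and of -96.6 kcal/mol at ωB97M-V/def2-TZVP; the shift is -3.0 kcal/mol. Over 296 counted steps of this class, shifts run from -4.5 kcal/mol to -2.2 kcal/mol in eight cases of ten, with a median of -2.9 kcal/mol; among those counted, this step lies inside that span. For a further step of this class, the estimate of the reaction energy at ωB97M-V/def2-TZVP is the value at B3LYP-D3(BJ)/def2-SVP less 2.9 kcal/mol, give or take 1.6 kcal/mol, as far as that span reaches from the median; that margin is on the change of level alone. This step by the rule: -93.6 kcal/mol less 2.9 kcal/mol comes to -96.5 kcal/mol; the calculation at ωB97M-V/def2-TZVP has -96.6 kcal/mol; 0.1 kcal/mol apart, inside the margin.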